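The question is which bonds change when the phthalimide oxyl meets the substrate, and what the step costs.

The reaction is drawn as `CC(C)(C)[C@]12[CH2:4]C[C@@](C)(O2)[C@@H](C2C(=C(C(C(C)C)=O)C([C@@](CC=C(C)C)(C=2O)C)=O)O)C1.O=C1c2ccccc2C(=O)[N:3]1[O:2]>>CC(=CC[C@@]1(C(C(=C(O)C([C@@H]2[C@@]3(C)C[CH:4][C@](C2)(C(C)(C)C)O3)=C1O)C(C(C)C)=O)=O)C)C.O=C1c2ccccc2C(=O)[N:3]1[OH:2]`. On the left, the substrate carries H4 on C4, a ring carbon of its oxygen-bridged bicycle, and C4 is bonded to the bridgehead carbon that bears the tert-butyl group. The phthalimide oxyl has its unpaired electron on O2, which is bonded to the ring nitrogen N3. On the right, C4 is the radical carbon and the former H4 is bonded to O2. C4-H4 breaks and H4-O2 forms. This is a hydrogen atom transfer to the phthalimide N-oxyl radical.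

The forecaster was given the drawings, the bonds that change, the method and the questions, but no number. The forecaster reasoned that C4 had no neighbouring pi system to delocalise the radical and that the ether oxygen could exert only a mild inductive pull. The forecaster expected the rigid bicycle to resist the flattening that a radical centre prefers. This carbon-hydrogen bond should be as strong as in an open secondary alkane, or a little stronger. The oxygen-hydrogen bond of the hydroxy imide should be relatively weak, and the step should be endothermic. Such a step should have a late transition state. C4-H4 should be stretched further than H4-O2 is short of its final length. The barrier should exceed the reaction energy by an intrinsic amount. The tert-butyl group next to C4 should add some cost, and part of the stabilisation of the pair should be lost at the transition state.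

The origin of both energies and geometries is OrbMol v2, a neural network potential. The potential approximates ωB97M-V/def2-TZVPD. A small network taught on like steps at the potential's target DFT level adjusted the electronic energies and left the geometries unchanged. The scale is gas-phase electronic energy, from the complex of the two partners.

This step carries a reaction energy that comes to 16.1 kcal/mol, from one end of the path to the other, the products staying together as one complex. Its climb is a 25.1 kcal/mol barrier, and the blind guess of 19.0 kcal/mol for the barrier proved 6.1 kcal/mol too low. One arrangement and conformer of the partners was followed, and a lower one may exist.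

Now the geometry. Around the radical oxygen, the computation finds N3-O2 measuring 1.26 Å at the path's reactant end, N3-O2 at 1.33 Å at the transition state and N3-O2 at 1.36 Å at the path's product end. The carbon-hydrogen bond that breaks shows C4-H4 at 1.09 Å at the path's start and C4-H4 at 1.33 Å at the saddle. The forecast of 1.33 Å for C4-H4 came out right to the printed digit. The new bond to O2 appears as H4-O2 at 0.98 Å at the product end and H4-O2 at 1.19 Å at the saddle. The forecast of 1.18 Å for H4-O2 turned out 0.01 Å too short. The electronic energies contain no zero-point energy, and a hydrogen moves in this step.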